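We begin with the bonds that form and break, and we put the whole step on the board: `[CuH:1]<-1<-2(<-[CH2:4]=[CH:3]1[C@@]1(C)CC[C@H](C3=CC[C@H](C(OC(C)=O)(C)C)OC3)C[C@@H]1C(C)=C)<-[P](CC[P]2(C(C)C)C(C)C)(C(C)C)C(C)C>>[Cu:1]<-1([CH2:4][CH2:3][C@@]2(C)CC[C@H](C3CO[C@H](CC=3)C(C)(C)OC(C)=O)C[C@@H]2C(C)=C)<-[P](C(C)C)(C(C)C)CC[P]1(C(C)C)C(C)C`. As the drawing has it, C3-H1 forms, and Cu1-H1 and Cu1-C3 break. What happens here is the shift of a hydride from copper to the inner carbon of a bound alkene. The ligands on Cu1 at the start include bis(diisopropylphosphino)ethane. Beside that chelate, with isopropyl groups on each phosphorus, Cu1 holds H1 and the alkene C3-C4 side-on. C3 hangs from a quaternary ring carbon that carries a methyl group, and the same carbocycle bears an isopropenyl group and an unsaturated oxygen ring that ends in a tertiary acetate. At the finish the drawing has Cu1 bonded to C4, an alkyl copper with the alkene gone.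

Which carbon takes the hydrogen, and who decided that? The drawing set the direction of addition, the calculation did not find it, and the direction with Cu1 on C3 is not covered here. Do the isopropenyl group or the ring alkene get a turn at the hydride? No other reactive group of the molecule was tried. The source of both geometries and energies is a neural network potential, OrbMol v2; the potential was trained to reproduce ωB97M-V/def2-TZVPD, and geometries and energies carry a correction from a small network, which learned at that level from related steps but from none that leave copper on the end carbon. Which spin state do we assign? All three points were calculated with paired spins, as a singlet. Where do we stand in the cycle? This is a single step of the cycle, from a complex taken as formed.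

Now we walk the points in order, and we take the copper side first. At the outset Cu1-H1 is 1.59 Å, at the top 1.60 Å. Cu1-C3 is 2.18 Å at the outset and 2.11 Å at the top. Then we turn to the carbons and the travelling hydrogen. C3-H1 measures 1.69 Å at the top. C3-C4 runs from 1.36 Å at the outset to 1.42 Å at the top. No bond lengths are given for the end, as too few were checked.

With the shapes on the board, we write down the energies. Values are gas-phase electronic energy, counted from the starting form. We climb an activation barrier of 9.5 kcal/mol to reach the top. One starting conformer underlies the barrier. Counted from the start, the final form is 12.3 kcal/mol lower. We also note 21.8 kcal/mol for the reverse step. Electronic energies include no zero-point energy, while a hydrogen moves in this step.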